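A: The reaction as drawn: `O=S1(c2cc(Cl)ccc2NC(=N1)S[C@H:5](c1ccccc1)C)=O.O=C1[N:4](C(c2ccccc21)=O)[O:1]>>S([C:5](c1ccccc1)C)C1Nc2c(cc(cc2)Cl)S(=O)(=O)N=1.c12C([N:4](C(c2cccc1)=O)[OH:1])=O`. In the substrate, C5 carries a methyl group, a phenyl ring, a sulfur atom and H5. That sulfur joins C5 to a ring carbon flanked by two nitrogens, and the ring system beyond it carries a sulfonyl group and a chlorine atom.

B: And the other partner?

A: In the phthalimide oxyl, O1 sits on N4, and N4 sits between two carbonyl groups.

B: Which bonds have to change?

A: C5-H5 breaks and H5-O1 forms. The reaction is a hydrogen atom transfer to the phthalimide N-oxyl radical.

B: What do the drawn products look like?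

A: In the product from the substrate, C5 keeps its methyl group, its phenyl ring and its sulfur, and bears the unpaired electron. In the other product, the former H5 sits on O1.

B: How long are the forming and breaking bonds at the saddle point?

A: The saddle point shows H5-O1 of length 1.21 Å and C5-H5 at 1.33 Å in the transition structure. Beside these stand C5-H5 measuring 1.09 Å at the reactant end and H5-O1 measuring 0.98 Å at the end of the path.

B: N4 is the neighbour of the atom receiving H5. What does the calculation give for N4-O1 across the three structures?

A: It has N4-O1 measuring 1.25 Å at the reactant end, N4-O1 measuring 1.32 Å at the saddle point and N4-O1 measuring 1.36 Å at the product end.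

B: How much does it cost to take H5 from a carbon bearing these groups and place it on O1?

A: For the energies, counting starts at the complex of the two partners, with gas-phase free energy (low modes treated after Grimme, 1 atm and 298 K). The neural network potential OrbMol v2 supplied the geometries and energies. The potential approximates ωB97M-V/def2-TZVPD. A small network taught on like steps at the potential's target DFT level adjusted the electronic energies and left the geometries unchanged. The step comes with a 20.9 kcal/mol barrier. Just one starting conformer and arrangement of the partners was followed.

B: And how do the two sides of the reaction compare?

A: The calculation puts them at an energy change of 1.7 kcal/mol from one end of the path to the other, with the products still together as one complex. Not drawn is a hydrogen bond at the end, from the former H5 to an imine nitrogen. Thermal terms stem from the uncorrected potential.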